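`C[CH:7]([N:8](N)[N:2]=O)[CH3:9]`

The ring of four reacting atoms at the saddle point, C7, C9, N2 and N8, belongs to the step `C[CH:7]([N:8](N)[N:2]=O)[CH3:9]>>C/[CH:7]=[N:8]/N.O=[N:2][CH3:9]`. The steps of one class all share one pattern of changing bonds between the same elements; in this step a carbon-nitrogen bond forms, a carbon-carbon bond breaks, a nitrogen-nitrogen bond breaks and a carbon-nitrogen single bond becomes a double bond; the members are steps that start from one molecule, taken from a public data set and computed anew. The sorting looks at the changing bonds and at which of them share an atom, at nothing beyond in the molecule; the members hold up to 9 non-hydrogen atoms. The reactant `C[CH:7]([CH3:9])[N:8](N)[N:2]=O` is one neutral molecule built around the nitrogen N8, which carries three groups: an isopropyl group through its carbon C7, an amino group, and a nitroso group through N2. N2 holds its oxygen by a double bond and is joined to N8 by a single bond; as drawn, it bears no carbon. C7 carries one hydrogen and two methyl groups. These two methyl groups are alike as drawn, and the labels pick out one of them as C9, a carbon with three hydrogens. C7-C9 breaks and C9-N2 forms, and in the same step N8-N2 breaks while C7-N8 rises to a double bond. The one molecule thus gives two. In `C/[CH:7]=[N:8]/N`, the hydrazone of acetaldehyde, the new double bond joins C7, which now bears one methyl group and one hydrogen, to N8, which now bears only the amino group beside it. In `[CH3:9][N:2]=O`, nitrosomethane, the new bond joins the methyl carbon C9 to N2, which now bears this carbon and its oxygen. The two barriers told here count from the minimum at the reactant end of the path; in this class one molecule passes through the saddle point; all at B3LYP-D3(BJ)/def2-SVP, geometries and harmonic frequencies too, as an ideal gas at 298.15 K and 1 atm. From electronic to Gibbs free energy a barrier adds three changes: zero-point energy, thermal enthalpy, and entropy times minus the temperature. This step's barrier: 75.5 kcal/mol in electronic energy, 71.8 kcal/mol in free energy; the correction is -3.7 kcal/mol. By itself the entropy term is -0.1 kcal/mol: on one molecule's way to the saddle point, translation and nearly all rotation stay as they were. Four in five of 55 counted steps of the class show a correction from -4.3 kcal/mol to -1.0 kcal/mol, median -2.7 kcal/mol; this step's correction lies inside that range. For a further step of the class: its electronic barrier less 2.7 kcal/mol, margin 1.7 kcal/mol: enough in at least four of five counted steps. Here: 72.8 kcal/mol with the median correction, 71.8 kcal/mol by the calculation: 1.0 kcal/mol apart, inside the margin.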